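`O=[C:3]([N:5]=[N+:1]=[N-:2])[C:4]1(c2ccoc2)CC1`

Bonds to make and break, by label: C4-N5, C4-C3 and N5-N1, all read off this drawing: `O=[C:3]([N:5]=[N+:1]=[N-:2])[C:4]1(c2ccoc2)CC1>>[N:2]#[N:1].O=[C:3]=[N:5][C:4]1(c2ccoc2)CC1`. The step drawn here, read from left to right, is a Curtius rearrangement.

The reactant is an acyl azide. Carbonyl carbon C3 holds the azide chain through N5, and the chain runs N5, N1, N2, with a formal plus charge on N1 and a formal minus charge on N2. On its other side C3 is bonded to C4, a quaternary carbon of a cyclopropane ring, and C4 also carries a furan ring.

The product side has two molecules. One is dinitrogen, made of N1 and N2. The other is an isocyanate: C3 is the central carbon of the cumulated unit, double-bonded to its oxygen and to N5, and N5 is bonded to C4. Neither product carries a formal charge.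

C4-N5 is the new bond. C4-C3 breaks, and N5-N1 breaks. C3-N5, drawn single in the azide, rises to a double bond. N1-N2 is drawn double in the azide and triple in dinitrogen.

Throughout this class one molecule becomes two; a reaction energy here is the product side's energy less the reactant side's, taken between the separate, relaxed molecules of the two sides; geometries, harmonic frequencies and energies are all computed at B3LYP-D3(BJ)/def2-SVP in the gas phase; each species counts as an ideal gas at 1 atm, 298.15 K. This step's reaction energy: -41.2 kcal/mol in electronic energy, -54.7 kcal/mol in free energy; the correction is -13.5 kcal/mol. By itself the entropy term is -11.7 kcal/mol: each of the two products has translation and rotation of its own, where the one reactant had a single share; the rest of the correction, -1.8 kcal/mol, is zero-point energy and thermal enthalpy. Taking every class together, over 8,144 computed steps in which one molecule becomes two, none larger than 24 non-hydrogen atoms, the median of the corrections is -15.1 kcal/mol and four in five fall between -17.1 kcal/mol and -13.3 kcal/mol; without a class to go by, the estimate is the electronic reaction energy less 15.1 kcal/mol, give or take 2.0 kcal/mol. The margin is too narrow for some kinds of splitting, though, which take off about 18 kcal/mol. Counting this class alone, 224 steps give a median correction of -12.7 kcal/mol, four in five between -13.3 kcal/mol and -12.0 kcal/mol; the step told here stands under that range. For a further step of the class: take 12.7 kcal/mol off its electronic reaction energy to obtain the one in free energy; margin 0.7 kcal/mol (how far that range reaches from its median); such a margin covers the correction alone and says nothing of how accurate either reaction energy is. For this step the coarser estimate is -56.3 kcal/mol, the computed value -54.7 kcal/mol: 1.6 kcal/mol away, inside the coarser rule's margin of 2.0 kcal/mol. By the class's median, -41.2 kcal/mol less 12.7 kcal/mol, the estimate for this step is -53.9 kcal/mol: a gap of 0.8 kcal/mol to the computed -54.7 kcal/mol, outside the class's margin of 0.7 kcal/mol; here the class's rule comes nearer. This step's electronic reaction energy is better taken from ωB97M-V/def2-TZVP, which on the same geometries gives -50.2 kcal/mol.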